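Student: For `CC(=O)[CH:3]=[N+:6]=[N-:4].CCC/[CH:9]=[CH:2]/C>>CCC[C@@H:9]1[C@@H:3](C(C)=O)[N:6]=[N:4][C@H:2]1C`, how high is the barrier, and what does the transition state look like?

Tutor: Patience, we will take it in the order a reader of the structures would. The forecaster thought of the acetyl group on C3 at first sight. It reasoned that this group would pull electron density out of the diazo unit and lower its empty orbital.

Before we follow that thought further, let us read the drawing itself. As drawn, from left to right, this step is a 1,3-dipolar cycloaddition of a diazo compound to an alkene. Partner A is `CC(=O)[CH:3]=[N+:6]=[N-:4]`, which bears C3, N4 and N6, and partner B is `C/[CH:2]=[CH:9]/CCC`, which bears C2 and C9. The acetyl group stands on C3, the propyl group on C9 and the methyl group on C2. Two bonds form, C3-C9 and N4-C2, and a five-membered ring closes through C3, N6, N4, C2 and C9. C3-N6 and C9-C2 each drop to a single bond.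

Now back to the forecaster's line of thought. The forecaster reasoned that partner B would act as the nucleophilic partner. The forecaster argued that this polarisation would make the two forming bonds unequal. It reasoned that the carbon end of the dipole would carry the largest orbital coefficient. It expected the nucleophilic push to be strongest at that same carbon. It guessed a length for each forming bond, with C3-C9 the shorter and N4-C2 the longer. The forecaster judged that an internal alkene with no activating group would be a sluggish partner for a dipole damped by the acetyl group. It guessed a figure for the barrier from that sluggishness. The forecaster concluded that the transition state would sit roughly midway along the path and would count as central.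

Now we can turn to the calculation. The path runs in one stage, through a saddle point with a single imaginary frequency of 459i cm-1. Start with the two new bonds, one at a time. For the carbon-carbon contact, the optimised structure has a C3-C9 distance of 2.23 Å at the transition state. The forecast of 2.22 Å for C3-C9 was 0.01 Å too short, which counts as a hit. On the other side of the ring, the same structure has an N4-C2 distance of 2.19 Å. The forecast of 2.50 Å for N4-C2 was 0.31 Å too long. For comparison, the finished ring has a C3-C9 distance of 1.53 Å at the product end of the path and an N4-C2 distance of 1.49 Å.

Next comes the height of the climb, and for that we need to fix what an energy means here: unless something else is named, barriers are counted from the separated molecules and given in electronic energy, in the gas phase, at ωB97M-V/def2-TZVP//B3LYP-D3(BJ)/def2-SVP. The calculation gives a barrier of 20.0 kcal/mol at ωB97M-V/def2-TZVP//B3LYP-D3(BJ)/def2-SVP in the gas phase, in electronic energy, above the separated molecules. The blind forecast of 23.0 kcal/mol for the barrier in electronic energy above the separated molecules at ωB97M-V/def2-TZVP//B3LYP-D3(BJ)/def2-SVP in the gas phase was 3.0 kcal/mol too high. For the step as a whole, the balance is a reaction energy of -33.9 kcal/mol at ωB97M-V/def2-TZVP//B3LYP-D3(BJ)/def2-SVP in the gas phase, in electronic energy, between the separate, relaxed molecules of the two sides.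

That leaves your second question, the look of the saddle point, and again two terms need fixing. By bond order is meant the Wiberg bond order in the IAO basis, by charge the IAO charge, at B3LYP-D3(BJ)/def2-SVP. At the saddle point the forming bonds carry a bond order of 0.35 for C3-C9 at the transition state and a bond order of 0.34 for N4-C2. Alongside these stand a bond order of 1.23 for C3-N6, a bond order of 1.52 for C9-C2 and a bond order of 2.25 for N6-N4. On average the two forming bonds stand at 35% of their change in bond order, and C3-C9 and N4-C2 are about equally far along at the transition state. The motion across the saddle point tells a little more: of the stretching of the two forming bonds in the imaginary mode, C3-C9 makes up 57%. The blind forecast that the transition state would be central does not hold: this is an early transition state.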